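Note to self, what sits at the reacting atoms as drawn in `C[CH:6]=[N+:1]=[N-:2].C[C:7](C)=[CH:4]C=O>>C[C@H:6]1[N:1]=[N:2][C@H:4](C=O)[C:7]1(C)C`: a methyl group and one hydrogen on C6, two methyl groups on C7, and one hydrogen and the aldehyde group on C4.

As drawn, from left to right, this step is a 1,3-dipolar cycloaddition of a diazo compound to an alkene.

The diazo compound `C[CH:6]=[N+:1]=[N-:2]` is diazoethane: C6 is doubly bonded to N1, N1 carries the formal plus charge, and N2 at the end of the chain carries the formal minus charge. The alkene `C[C:7](C)=[CH:4]C=O` is an unsaturated aldehyde, with its double bond C7-C4 right next to the aldehyde carbon. The product `C[C@H:6]1[N:1]=[N:2][C@H:4](C=O)[C:7]1(C)C` is a single molecule with no formal charges, a five-membered ring running C6, N1, N2, C4, C7 and back to C6. Two bonds are new: C6-C7 forms between the diazo carbon and the alkene carbon with the two methyl groups, and N2-C4 forms between the end nitrogen and the alkene carbon with the aldehyde group. No drawn bond breaks. C6-N1 drops to a single bond, and C7-C4 drops to a single bond as well. In the product, C6 and C4 are stereocentres, each drawn with a defined configuration.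

All energies are electronic energies in the gas phase; a reaction energy is the difference between the separate, relaxed molecules of the two sides; the geometries come from B3LYP-D3(BJ)/def2-SVP and stay the same at both levels.

This step's reaction energy reads -26.4 kcal/mol at B3LYP-D3(BJ)/def2-SVP and -35.2 kcal/mol at ωB97M-V/def2-TZVP; that is a shift of -8.8 kcal/mol.

Among the 719 steps counted for this class, the same change of level shifts the reaction energy by -5.9 kcal/mol in the median, by -7.4 kcal/mol to -4.4 kcal/mol in eight of ten; this step is among those counted and lies under that span.

For a further step in this class, take 5.9 kcal/mol off its reaction energy at B3LYP-D3(BJ)/def2-SVP to estimate the one at ωB97M-V/def2-TZVP, usually to within 1.5 kcal/mol (how far that span reaches from its median); the margin tells how well the one level can stand in for the other in this class, not how accurate either is.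

For this step the rule yields -26.4 kcal/mol less 5.9 kcal/mol, that is -32.3 kcal/mol; at ωB97M-V/def2-TZVP the calculation gives -35.2 kcal/mol, a gap of 2.9 kcal/mol, outside the margin.

How often such an estimate holds was counted on some computed cases of the class; for further cases it may hold less often.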